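I put down `C[C:9](C)=[N:10][C-:11]=[NH2+]` and `[CH4:1]`. Next to them I put `N[C:5](O)=[O:6]` and `[H]/[N:3]=[C:13](/C)N`. Four molecules, two pairs, and the pairs share nothing.

I take the first reaction's pair. In the charged molecule C9 bears two methyl groups and is doubly bonded to N10. N10 is singly bonded to C11. C11 has a formal negative charge, carries no hydrogen, and is doubly bonded to a terminal nitrogen. That nitrogen holds two hydrogens and the formal positive charge. The molecule as a whole is neutral. Its partner is methane: C1 with four hydrogens, of which H1 is the one that moves. I count the bonds to hydrogen off the drawing. Six on the two methyl groups, two on the terminal nitrogen, four in methane.

The product is `C[C:9](C)(/[N:10]=[CH:11]/N)[CH3:1]`. I read the changes one by one. C1-H1 breaks. C11-H1 forms. C9-C1 forms. C9-N10 drops to a single bond, and so does the bond from C11 to the terminal nitrogen. Two bonds form and one breaks. Methane is split across the unit of C9, N10 and C11: its methyl group lands on C9, its hydrogen on C11. H1 moves from carbon to carbon. C9 goes from three neighbours to four and now bears three methyl groups, a tert-butyl group on N10. C11 goes from two neighbours to three. It carries H1 and an amino group, and it is drawn doubly bonded to N10. The formal charges are gone. Every atom of both molecules sits in the one product, an open chain.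

Now the second reaction's pair. One molecule is carbamic acid. C5 bears an amino group and a hydroxyl group and is doubly bonded to O6. The other molecule is built around C13. C13 bears a methyl group and an amino group and is doubly bonded to N3. N3 carries one hydrogen. I see no formal charge anywhere. Bonds to hydrogen again: two on the amino group and one on the hydroxyl group of carbamic acid; three on the methyl group, two on the amino group and one on N3 in its partner.

The product is `C[C:13]1(N)[O:6][C:5](N)(O)[NH:3]1`. N3-C5 forms. C13-O6 forms. C5-O6 drops to a single bond. C13-N3 drops to a single bond. Two bonds form and none breaks. Two double bonds join at both ends, the nitrogen of one to the carbon of the other, the oxygen to the remaining carbon. The product is a ring of four atoms: two carbons, one oxygen, one nitrogen. C5 and C13 each go from three neighbours to four. O6 goes from one neighbour to two, N3 from two to three. Every substituent is kept. C5 has its amino and hydroxyl groups, C13 its methyl and amino groups, N3 its hydrogen.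

I line the two up. Each takes two molecules and gives one. Each makes two new bonds. Each turns a carbon-nitrogen double bond into a single one. Each product has an amino group on a carbon that took a new bond. Then the differences. The first reaction has formal charges at the start and an open chain at the end; the second reaction has no charges and ends in a ring. The first reaction makes a carbon-carbon bond and a carbon-hydrogen bond; the second reaction makes a carbon-nitrogen bond and a carbon-oxygen bond. Oxygen appears in the second reaction alone. Methane gives up a hydrogen; in the second reaction each hydrogen stays on the atom that held it.

Sorting the pair by what goes in and what moves, one or more of the bonds that form or break in the first reaction end at a hydrogen atom, in the second reaction none does; both start from two molecules and end as one.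

The level is ωB97M-V/def2-TZVP on geometries from B3LYP-D3(BJ)/def2-SVP in the gas phase throughout; each barrier is counted from the separated molecules. Zero-point and thermal terms come from a frequency calculation at B3LYP-D3(BJ)/def2-SVP, at 298.15 K. The first reaction's barrier in kcal/mol: electronic energy 38.5; with zero-point energy 37.4; enthalpy 36.4; free energy (harmonic, 1 atm) 46.3; free energy (low modes after Grimme, 1 M) 44.8. The barrier of the second reaction, kind by kind, in kcal/mol: 38.9 (electronic energy), 40.7 (with zero-point energy), 39.4 (enthalpy), 54.3 (free energy, harmonic, 1 atm), 52.4 (free energy, low modes after Grimme, 1 M). Moving the standard state from 1 atm to 1 M lowers both free-energy barriers by 1.9 kcal/mol at 298.15 K (RT ln 24.46): in each reaction two molecules become one saddle point. The low modes' treatment after Grimme moves the first reaction's barrier by +0.4 and the second's by 0.0 kcal/mol in the last step, apart from the standard state.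

Methane addition against ring closure: the two barriers, within 1.0 kcal/mol of each other in electronic energy, lie 7.6 kcal/mol apart in free energy (low modes after Grimme, 1 M), the second reaction's the higher. H1 goes from C1 to C11; among the 275 reactions from two molecules, where a hydrogen goes from carbon to carbon, the zero-point step has a median of -0.4 and its first and last tenth at -1.3 and +0.4 kcal/mol: the first reaction's, -1.1 kcal/mol, lies between these two tenths. For the ring of C13, O6, C5 and N3, the second reaction's zero-point step, +1.8 kcal/mol, lies between the first and the last tenth of the 346 reactions from two molecules with no hydrogen among the atoms whose bonds form or break, whose changing bonds close a ring of four: median +1.3, first and last tenth +0.5 and +2.3 kcal/mol. Set side by side, zero-point energy shifts the first reaction's barrier by -1.1 and the second reaction's by +1.8 kcal/mol; 2.9 kcal/mol lies between the two steps, and the lower one is the first reaction's. Counting the bonds to hydrogen off the drawings again, above 2,500 cm-1 the first reaction has twelve modes in the two separate molecules and eleven at the saddle point, the second nine and nine; in both the first count equals the number of bonds to hydrogen atoms. C1-H1 is the bond to hydrogen that breaks in the methane addition; of the two zero-point steps the modes above 2,500 cm-1 give -4.4 in the first reaction and -0.1 kcal/mol in the second, 4.3 kcal/mol apart, the lower in the first reaction; all other modes together give +3.3 in the first and +1.9 kcal/mol in the second. Beyond my two drawings, the zero-point step is the lower where a hydrogen is among the atoms whose bonds form or break, as in 72 of 100 pairs of this kind. The modes above 2,500 cm-1 are the stretches of the bonds to hydrogen; in the first reaction the hydrogen whose bond breaks has no such stretch at the saddle point, and that stretch's zero-point energy comes off the barrier.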